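`CC[N:2]=[N+:8]=[N-:7].C1CC[C:9](=[CH2:6])C1`

Five atoms make up the ring in which the bonds change: N2, N8 and N7 of the azide, C6 and C9 of the alkene. The reaction as drawn is `CC[N:2]=[N+:8]=[N-:7].C1CC[C:9](=[CH2:6])C1>>CC[N:2]1[N:8]=[N:7][C:9]2(CCCC2)[CH2:6]1`. As drawn, from left to right, this step is a 1,3-dipolar cycloaddition of an azide to an alkene.

Take the azide on the left. It is a chain of three nitrogens: N2 carries the ethyl group, N8 sits in the middle with a formal plus charge, and N7 at the tip has a formal minus charge. The alkene is a cyclopentane ring with a methylene group on it. C9 is the ring carbon, C6 is the methylene end, and those two atoms share the double bond.

Now the right-hand side. N2 is bonded to C6 and N7 is bonded to C9, so each end of the nitrogen chain has picked up one carbon of the double bond. Two bonds form, N2-C6 and N7-C9. C6-C9 drops to a single bond, and N2-N8 drops to a single bond too. The product has a five-membered ring of three nitrogens and two carbons, and it carries no formal charges. C9 also stays a member of the cyclopentane ring, so the two rings share that one carbon. The ethyl group stays on N2.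

The drawing leaves open how high the path goes and where on it the transition state stands. Energies are given in electronic energy at B3LYP-D3(BJ)/def2-SVP in the gas phase and a barrier is counted from the complex of the two partners, unless something else is named. Also, the bond orders are of Wiberg's kind, in the IAO basis.

Keep an eye on N2, C6, N7 and C9. At 23% of the stretch of the path in which the bonds change, the electronic energy at B3LYP-D3(BJ)/def2-SVP in the gas phase is 18.3 kcal/mol above the complex of the two partners, with N2-C6 at 2.31 Å (bond order 0.16), N7-C9 at 2.41 Å (0.14).

Where does the transition state lie? The transition state lies at 42% of the stretch of the path in which the bonds change.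

How high is it? The calculation gives a 21.3 kcal/mol barrier at B3LYP-D3(BJ)/def2-SVP in the gas phase, in electronic energy, above the complex of the two partners. Beside that stands a 25.7 kcal/mol barrier at ωB97M-V/def2-TZVP//B3LYP-D3(BJ)/def2-SVP in the gas phase, in electronic energy, above the complex of the two partners.

How far have the two new bonds come at that point? Early or late is judged here by the bond orders: on average the two forming bonds have come 35% of their way at the transition state (early under 40%, late over 60%), which makes it early; the place on the way, in per cent of the stretch, is a second measure. The path runs in one stage.

Back to N2-C6 and N7-C9. At 75% of the stretch of the path in which the bonds change, the electronic energy at B3LYP-D3(BJ)/def2-SVP in the gas phase is 7.6 kcal/mol above the complex of the two partners, with N2-C6 at 1.80 Å (bond order 0.75), N7-C9 at 1.84 Å (0.73).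

The point at 75% of that stretch is not the path's end: its energy stands 30.3 kcal/mol above the minimum at the product end of the path. The calculation finds a reaction energy of -22.7 kcal/mol at B3LYP-D3(BJ)/def2-SVP in the gas phase, in electronic energy, between the minima at the two ends of the path.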